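What is the barrier of the step `N#Cc1ccc(/[C:7]([CH:3]=[CH2:5])=[CH:1]/[CH:9]=[C:6]=O)cc1>>N#Cc1ccc([C:7]2=[CH:3][CH2:5][C:6](=O)[CH:9]=[CH:1]2)cc1`, given that one saddle point can be quoted as several different numbers?

One bond has to be made, C6-C5, which joins the ketene carbon C6 to the methylene end C5 and closes the ring; none has to be broken outright. C3-C5, C6-C9 and C1-C7 each drop to a single bond. C9-C1 and C7-C3 each rise to a double bond. The cyanophenyl group stays on C7 and the oxygen stays on C6. As drawn, from left to right, this step is a six-electron ring closure of a dienylketene to a cyclohexa-2,4-dienone.

Two questions are open. How high is the saddle point between these structures, and how far does that height move with the kind of energy quoted?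

A barrier needs a convention first: barriers are counted from the minimum at the reactant end of the path; unless something else is named they are given in electronic energy, in the gas phase, at ωB97M-V/def2-TZVP//B3LYP-D3(BJ)/def2-SVP. On that footing the calculation gives a 10.9 kcal/mol barrier in electronic energy above the minimum at the reactant end of the path at ωB97M-V/def2-TZVP//B3LYP-D3(BJ)/def2-SVP in the gas phase.

This bare electronic figure is the bottom rung of a ladder of energies. The next rung brings in the zero-point energy. With it, the step has a 10.8 kcal/mol barrier in electronic energy with zero-point energy above the minimum at the reactant end of the path at ωB97M-V/def2-TZVP//B3LYP-D3(BJ)/def2-SVP in the gas phase. Going from electronic energy to electronic energy with zero-point energy at B3LYP-D3(BJ)/def2-SVP in the gas phase moves the barrier, counted from the minimum at the reactant end of the path, by 0.1 kcal/mol, which counts as about the same.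

The enthalpy of activation is the enthalpy difference between the saddle point and the reactant minimum, taking in the zero-point energy and the thermal energy of motion at the chosen temperature. For this step the computed value is a 10.0 kcal/mol barrier in enthalpy above the minimum at the reactant end of the path at ωB97M-V/def2-TZVP//B3LYP-D3(BJ)/def2-SVP in the gas phase. Going from electronic energy to enthalpy at B3LYP-D3(BJ)/def2-SVP in the gas phase moves the barrier, counted from the minimum at the reactant end of the path, by 0.8 kcal/mol, which counts as about the same.

Free energy is the following rung, taken at the start with every vibration treated as harmonic. The calculation puts it at a 12.0 kcal/mol barrier in free energy (harmonic, 1 atm) above the minimum at the reactant end of the path at ωB97M-V/def2-TZVP//B3LYP-D3(BJ)/def2-SVP in the gas phase. Going from electronic energy to free energy (harmonic, 1 atm) at B3LYP-D3(BJ)/def2-SVP in the gas phase raises the barrier, counted from the minimum at the reactant end of the path, by 1.1 kcal/mol.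

The treatment of the low modes is the next choice. With the low-mode treatment, the step has an 11.7 kcal/mol barrier in free energy (low modes after Grimme, 1 atm) above the minimum at the reactant end of the path at ωB97M-V/def2-TZVP//B3LYP-D3(BJ)/def2-SVP in the gas phase. Going from electronic energy to free energy (low modes after Grimme, 1 atm) at B3LYP-D3(BJ)/def2-SVP in the gas phase moves the barrier, counted from the minimum at the reactant end of the path, by 0.8 kcal/mol, which counts as about the same.

The standard state is the last choice, and both vibrational treatments are quoted again under the second one. The harmonic treatment yields a 12.0 kcal/mol barrier in free energy (harmonic, 1 M) above the minimum at the reactant end of the path at ωB97M-V/def2-TZVP//B3LYP-D3(BJ)/def2-SVP in the gas phase. The low-mode treatment yields an 11.7 kcal/mol barrier in free energy (low modes after Grimme, 1 M) above the minimum at the reactant end of the path at ωB97M-V/def2-TZVP//B3LYP-D3(BJ)/def2-SVP in the gas phase.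

Where does the step lead? The path ends at the product `N#Cc1ccc([C:7]2=[CH:3][CH2:5][C:6](=O)[CH:9]=[CH:1]2)cc1`, whose ring carries the ketone at C6 and the cyanophenyl group at C7. The step has a reaction energy in electronic energy between the minima at the two ends of the path at B3LYP-D3(BJ)/def2-SVP in the gas phase that comes to -27.4 kcal/mol. The path has a reaction energy in electronic energy between the minima at the two ends of the path at ωB97M-V/def2-TZVP//B3LYP-D3(BJ)/def2-SVP in the gas phase that comes to -28.2 kcal/mol.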